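Start with what is drawn: `C/[C:3]([N:8]=[N+:1]=[N-:4])=[N:5]\c1ccccc1Cl>>C[c:3]1[n:8][n:1][n:4][n:5]1-c1ccccc1Cl`. C3 carries a methyl group, is double-bonded to N5, and holds the azide chain through N8. The chain runs N8, N1, N4, and N4 is its free end. N5 carries a phenyl ring with a chlorine on the carbon next to the point of attachment. On the right, C3, N8, N1, N4 and N5 make up a five-membered ring, with the methyl group still on C3 and the chlorophenyl ring still on N5. N5-N4 forms and closes that ring. C3-N8, N5-C3 and N1-N4 connect the same atoms on both sides of the arrow.

The step drawn here, read from left to right, is an azide-tetrazole ring closure.

The saddle point and the minima on both sides were optimised at B3LYP-D3(BJ)/def2-SVP in gas phase, and every other level here is a single point on those geometries. Open questions for later me: how high is this saddle point at each level? How far apart do the levels put it? And what reaction energy belongs to each one?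

Barriers are counted from the reactant at its lowest located minimum; unless something else is named they are given in electronic energy, in the gas phase, at B3LYP-D3(BJ)/def2-SVP.

Shifts go before barriers. I take the levels with the basis set of the geometry's own level, then the one with a different basis set. To begin, going from B3LYP-D3(BJ)/def2-SVP to B3LYP/def2-SVP//B3LYP-D3(BJ)/def2-SVP, in electronic energy in the gas phase, moves the barrier, counted from the reactant at its lowest located minimum, by 0.7 kcal/mol, which counts as about the same. Next, going from B3LYP-D3(BJ)/def2-SVP to PBE0-D3(BJ)/def2-SVP//B3LYP-D3(BJ)/def2-SVP, in electronic energy in the gas phase, moves the barrier, counted from the reactant at its lowest located minimum, by 0.6 kcal/mol, which counts as about the same. For the remaining level, going from B3LYP-D3(BJ)/def2-SVP to M06-2X/def2-TZVP//B3LYP-D3(BJ)/def2-SVP, in electronic energy in the gas phase, raises the barrier, counted from the reactant at its lowest located minimum, by 3.9 kcal/mol.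

Now the barriers themselves, in that order, with the geometry's own level at the head of the list. First in line, the calculation finds a barrier of 14.5 kcal/mol in electronic energy above the reactant at its lowest located minimum at B3LYP-D3(BJ)/def2-SVP in the gas phase. Next stands a barrier of 15.2 kcal/mol in electronic energy above the reactant at its lowest located minimum at B3LYP/def2-SVP//B3LYP-D3(BJ)/def2-SVP in the gas phase. Then comes a barrier of 15.2 kcal/mol in electronic energy above the reactant at its lowest located minimum at PBE0-D3(BJ)/def2-SVP//B3LYP-D3(BJ)/def2-SVP in the gas phase. Last stands a barrier of 18.4 kcal/mol in electronic energy above the reactant at its lowest located minimum at M06-2X/def2-TZVP//B3LYP-D3(BJ)/def2-SVP in the gas phase.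

Now the two ends of the step, the open chain on the left and the closed ring on the right. Same order as before: the step comes out with a -9.9 kcal/mol reaction energy in electronic energy between the separate, relaxed molecules of the two sides at B3LYP-D3(BJ)/def2-SVP in the gas phase. Next in line is a -9.2 kcal/mol reaction energy in electronic energy between the separate, relaxed molecules of the two sides at B3LYP/def2-SVP//B3LYP-D3(BJ)/def2-SVP in the gas phase. Then comes a -14.3 kcal/mol reaction energy in electronic energy between the separate, relaxed molecules of the two sides at PBE0-D3(BJ)/def2-SVP//B3LYP-D3(BJ)/def2-SVP in the gas phase. Last stands a -12.5 kcal/mol reaction energy in electronic energy between the separate, relaxed molecules of the two sides at M06-2X/def2-TZVP//B3LYP-D3(BJ)/def2-SVP in the gas phase.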